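In `O=C1C=CC(=O)[CH:7]=[C:6]1Cl.FC(F)(F)[C:2](=[O:5])[O:10][OH:4]>>O=C1C=CC(=O)[C@H:7]2[C@:6]1(Cl)[O:4]2.FC(F)(F)[C:2]([OH:5])=[O:10]` the bonds to be made are C6-O4, C7-O4 and H4-O5, and the bonds to be broken are O4-H4 and O4-O10. As drawn, from left to right, this step is an epoxidation of an alkene by a peracid (the Prilezhaev reaction). The alkene partner `O=C1C=CC(=O)[C:6](Cl)=[CH:7]1` is a chloro-substituted benzoquinone: a six-membered carbon ring with two carbonyl groups opposite each other and a carbon-carbon double bond on either side between them. The double bond that reacts is C6-C7. C6 bears the chlorine atom and no hydrogen, C7 bears one hydrogen, and each of the two is bonded to a carbonyl carbon of the ring. The second ring double bond, with one hydrogen on each of its carbons, stands outside the change as drawn. The peracid `[O:5]=[C:2]([O:10][OH:4])C(F)(F)F` is trifluoroperacetic acid: C2 bears the trifluoromethyl group, the carbonyl oxygen O5 and the peroxy oxygen O10, O10 is joined to O4, and O4 bears H4. O4 is the oxygen atom that passes to the ring carbons: it loses both of its bonds, O4-O10 and O4-H4, and gains C6 and C7 as its new partners. In the same step C6-C7 drops to a single bond, C2-O5 drops to a single bond, and O10-C2 rises to a double bond. New in `O=C1C=CC(=O)[C@@:6]2(Cl)[O:4][C@@H:7]12` is a three-membered ring of C6, C7 and O4, fused to the six-membered ring; C6 now bears chlorine and O4, and C7 bears hydrogen and O4. The remainder of the peracid is `[O:10]=[C:2]([OH:5])C(F)(F)F`, trifluoroacetic acid, in which O5 bears the former H4 and O10 is the carbonyl oxygen. Geometries from B3LYP-D3(BJ)/def2-SVP; on them electronic energies in the gas phase, barriers from the separated molecules. 30.8 kcal/mol at M06-2X/def2-TZVP, 26.4 kcal/mol at ωB97M-V/def2-TZVP: this step's barrier moves by -4.4 kcal/mol between the two. Among the 149 steps of its class computed alike the median move is -3.9 kcal/mol; between -4.4 kcal/mol and -3.1 kcal/mol lie eight of ten: this step lies at the lower edge of that span. Add the class's median to a barrier at M06-2X/def2-TZVP: in eight of ten or more of these steps the sum lay within 0.8 kcal/mol of the barrier at ωB97M-V/def2-TZVP; on a next step of the class allow for as much. Held against this step: the sum, 26.9 kcal/mol, lies 0.5 kcal/mol from the barrier at ωB97M-V/def2-TZVP, 26.4 kcal/mol: inside the allowance.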